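`CO[B:6](OC)[CH2:9][CH:2]=[CH2:1].CC[CH:8]=[O:5]`

Six atoms make up the ring in which the bonds change at the saddle point: C1, C2, C9, B6, O5 and C8, arranged as a boat. The allyl boronate `CO[B:6](OC)[CH2:9][CH:2]=[CH2:1]` supplies four of them, the aldehyde `CC[CH:8]=[O:5]` the remaining two. Reading the drawn structures, C1-C8 forms between the terminal alkene carbon and the carbonyl carbon, and B6-O5 forms between boron and the carbonyl oxygen, while C9-B6 breaks. Within the allyl unit C1-C2 drops to a single bond and C2-C9 rises to a double bond; O5-C8 drops to a single bond. The product is the borate ester `CC[C@H:8]([CH2:1][CH:2]=[CH2:9])[O:5][B:6](OC)OC`, in which the alkene has moved to the other end of the three-carbon unit.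

The saddle point and the minima on both sides were optimised at B3LYP-D3(BJ)/def2-SVP in the gas phase; all other levels discussed are single points on those structures. As a convention, unless something else is named, an energy here is an electronic energy at B3LYP-D3(BJ)/def2-SVP in the gas phase, and a barrier is counted from the separated molecules. Two questions are then open. By how much does the barrier of this one step differ when another level is applied to the same set of structures? And what does the barrier amount to at each level?

The differences come before the absolute values, with the level nearest in name taken at the start. Set against B3LYP-D3(BJ)/def2-SVP, B3LYP/def2-SVP//B3LYP-D3(BJ)/def2-SVP raises the barrier, counted from the separated molecules, by 8.1 kcal/mol, both in electronic energy in the gas phase. For the next level, set against B3LYP-D3(BJ)/def2-SVP, M06-2X/def2-TZVP//B3LYP-D3(BJ)/def2-SVP raises the barrier, counted from the separated molecules, by 3.4 kcal/mol, both in electronic energy in the gas phase. For the remaining one, set against B3LYP-D3(BJ)/def2-SVP, ωB97X-D/def2-TZVP//B3LYP-D3(BJ)/def2-SVP raises the barrier, counted from the separated molecules, by 8.3 kcal/mol, both in electronic energy in the gas phase.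

What is shown here concerns these four levels and this saddle point only. As for the absolute values, in the same sequence of levels, keeping the structures of the saddle point and of the minima on both sides as B3LYP-D3(BJ)/def2-SVP gave them, the barrier in electronic energy above the separated molecules in the gas phase is 7.0 kcal/mol at B3LYP-D3(BJ)/def2-SVP, 15.1 kcal/mol at B3LYP/def2-SVP, 10.4 kcal/mol at M06-2X/def2-TZVP and 15.3 kcal/mol at ωB97X-D/def2-TZVP.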